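How high is the barrier when this diazo compound meets this imine, and what margin belongs on a further step?

Start with what sits at the reacting atoms in `C[C:4](C#N)=[N+:9]=[N-:7].COC[N:2]=[CH2:3]>>COC[N:2]1[N:7]=[N:9][C@@:4](C)(C#N)[CH2:3]1`. In `C[C:4](C#N)=[N+:9]=[N-:7]`, C4 carries a methyl group and a cyano group and is double-bonded to N9, which bears a formal positive charge; N7, at the end of the chain, bears a formal negative charge. In `[CH2:3]=[N:2]COC`, C3 is a methylene end, double-bonded to N2, and N2 carries a methoxymethyl group. The step drawn here, read from left to right, is a 1,3-dipolar cycloaddition of a diazo compound to an imine.

Two bonds form: C4-C3 joins the substituted carbon of the diazo compound to the methylene end, and N7-N2 joins the end nitrogen of the chain to the imine nitrogen. C4-N9 drops to a single bond, and C3-N2 drops to a single bond. The product `COC[N:2]1[CH2:3][C@:4](C)(C#N)[N:9]=[N:7]1` holds a new five-membered ring with no formal charges; C4 now bears the methyl group, the cyano group, N9 and C3, and N2 bears the methoxymethyl group, N7 and C3.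

In the steps of this class two molecules meet at the saddle point; either barrier is a height above the separated molecules; energies, harmonic frequencies and geometries are from B3LYP-D3(BJ)/def2-SVP, gas phase. Vibrations keep half a quantum each even at absolute zero: the zero-point energy; its change on the way to the saddle point goes into the barrier. The correction of +1.3 kcal/mol carries this step's electronic barrier, 13.1 kcal/mol, to the barrier with zero-point energy, 14.4 kcal/mol. With 68 of the class's steps counted the median correction is +1.7 kcal/mol; four in five range from +1.3 kcal/mol to +2.1 kcal/mol; the step told here lies at the lower end of that range. On a further step of the class add 1.7 kcal/mol to the electronic barrier and keep a margin of 0.4 kcal/mol: that held in at least four of five counted steps. Applied here the rule yields 14.8 kcal/mol, the calculation 14.4 kcal/mol; that leaves 0.4 kcal/mol, which is inside the margin.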